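`CC(=O)[C:5]#[N+:6][O-:3].C1CC1[CH:1]=[CH2:2]`

Student: When these two molecules join to make the ring, where along the way does the top of the energy hill lie, and how do the two new bonds stand at each end of the path?

Tutor: Start with the ring of five atoms in which everything happens: C1, C2, O3, N6 and C5. Three of them come from `CC(=O)[C:5]#[N+:6][O-:3]`, where C5 carries an acetyl group and is drawn with a triple bond to N6, and N6, with a formal positive charge, is bonded to O3, which has the formal negative charge. The other two come from `C1CC1[CH:1]=[CH2:2]`, a terminal alkene in which C1 bears a cyclopropyl group and C2 is the methylene end. The product is `CC(=O)[C:5]1=[N:6][O:3][CH2:2][C@H:1]1C1CC1`.

Read the changes off the drawings. C5-C1 forms, and O3-C2 forms, and with these two new bonds the chain of three atoms and the alkene are closed into the ring. C5-N6 drops to a double bond. C1-C2 drops to a single bond. The acetyl group stays on C5 and the cyclopropyl ring stays on C1, which becomes a stereocentre in the product.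

That leaves the questions the drawings cannot answer. How high is the barrier? Where on the path does the transition state lie? Does the path have any stop on the way? And how long are the two new bonds at the start and at the end of the stretch in which the bonds change?

Two conventions, so that the numbers can be read: by bond order is meant the Wiberg bond order in the IAO basis, and unless something else is named, an energy here is an electronic energy at B3LYP-D3(BJ)/def2-SVP in the gas phase, and a barrier is counted from the complex of the two partners.

Now walk the path from the reactant end, and look at the two gaps, from C5 to C1 and from O3 to C2. In the calculation, 4% into the stretch of the path in which the bonds change, the electronic energy at B3LYP-D3(BJ)/def2-SVP in the gas phase stands at 10.4 kcal/mol above the complex of the two partners; C5-C1 is 2.52 Å long (bond order 0.07), O3-C2 is 2.71 Å long (0.05).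

Next, look for the top. The computed path has a barrier of 14.5 kcal/mol in electronic energy above the complex of the two partners at B3LYP-D3(BJ)/def2-SVP in the gas phase. On the same geometries, a second method yields a barrier of 17.6 kcal/mol in electronic energy above the complex of the two partners at ωB97M-V/def2-TZVP//B3LYP-D3(BJ)/def2-SVP in the gas phase. As for its place, the transition state comes at 31% of the stretch of the path in which the bonds change; judged by how far the bond changes have come, the transition state is early.

Is there an intermediate beyond the top? As computed, the path runs in one stage.

You asked about the two bonds, so here is a mark for each. For the carbon-carbon bond, C5-C1 is half changed at 45% of the stretch of the path in which the bonds change. For the carbon-oxygen bond, O3-C2 is half changed at 56% of that stretch.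

Finally go to the product end and look once again at the same two distances, now within the closed ring: 99% into the stretch of the path in which the bonds change, the electronic energy at B3LYP-D3(BJ)/def2-SVP in the gas phase stands at 29.9 kcal/mol below the complex of the two partners; C5-C1 is 1.56 Å long (bond order 0.95), O3-C2 is 1.64 Å long (0.84).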